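Which bonds have to be made and broken in `O=[c:2]1[o:4][c:5](-c2ccc(-c3ccc(Br)cc3)s2)[n:9][s:3]1>>O=[C:2]=[O:4].Brc1ccc(-c2ccc([C:5]#[N+:9][S-:3])s2)cc1`, and what barrier does this step carry?

Begin with the ring: two bonds break, C5-O4 and S3-C2, and the two other changes are changes of bond order, in C5-N9 and C2-O4. The step drawn here, read from left to right, is a loss of carbon dioxide from a 1,3,4-oxathiazol-2-one to a nitrile sulfide.

Now look at the reactant, `O=[c:2]1[o:4][c:5](-c2ccc(-c3ccc(Br)cc3)s2)[n:9][s:3]1`. It holds a five-membered ring of C2, O4, C5, N9 and S3, with three different heteroatoms in that ring. C2 is a carbonyl carbon: it bears an exocyclic oxygen and is joined to O4 on one side and to S3 on the other. O4 links C2 to C5. C5 carries the one substituent of the ring, a thiophene joined through a carbon next to its own sulfur. The other carbon next to that sulfur bears a para-bromophenyl group. N9 is joined to C5 and to S3, and it carries no substituent.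

Cut the ring at the two breaking bonds and it opens into two molecules. One is made of C2, O4 and the exocyclic oxygen, and C2-O4 rises to a double bond in it: this is `O=C=O`. The other is `Brc1ccc(-c2ccc([C:5]#[N+:9][S-:3])s2)cc1`. In it C5-N9 rises to a triple bond, N9 bears a formal positive charge, and S3, now bound to N9 alone, bears a formal negative charge. The thiophene and its para-bromophenyl group stand unchanged on C5.

Gas phase, electronic energies, barriers from the reactant at its lowest located minimum; the geometries come from B3LYP-D3(BJ)/def2-SVP. From B3LYP/def2-SVP to B3LYP-D3(BJ)/def2-SVP this step's barrier goes from 34.1 kcal/mol to 33.9 kcal/mol: by -0.2 kcal/mol. Over 97 steps of the class, computed alike, that change has a median of -0.2 kcal/mol; its middle eight tenths run from -0.4 kcal/mol to -0.1 kcal/mol: this step lies inside that span. Between B3LYP/def2-SVP and B3LYP-D3(BJ)/def2-SVP the class's median move is small, -0.2 kcal/mol: on a next step of this class computed alike it is the allowance that counts: 0.2 kcal/mol around the barrier at B3LYP/def2-SVP with the median added, as in eight of ten or more of these steps. Held against this step: the sum, 33.9 kcal/mol, lies 0.0 kcal/mol from the barrier at B3LYP-D3(BJ)/def2-SVP, 33.9 kcal/mol: inside the allowance. This step's barrier is better taken from ωB97M-V/def2-TZVP, which on the same geometries gives 42.2 kcal/mol.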